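The one bond that has to be broken in `O=[C:3]1[CH:5]=[C:8](C(F)F)[C@H:6]1Cl>>O=[C:3]=[CH:5]/[C:8](C(F)F)=[CH:6]/Cl` is C3-C6, and no new connection between two atoms has to be made. The step drawn here, read from left to right, is an electrocyclic ring opening of a cyclobutenone to a vinylketene. The reactant is a four-membered ring of carbon atoms carrying a ketone and one carbon-carbon double bond. Its ring atoms are C3, the carbonyl carbon; C5, which bears one hydrogen; C8, which bears the difluoromethyl group; and C6, which bears chlorine and one hydrogen and is drawn as a stereocentre. The product is an open chain with a ketene at one end: the oxygen is doubly bonded to C3, and C3-C5 rises to a double bond. C8-C6 also rises to a double bond, and C5-C8 drops to a single bond. The other end of the chain is C6, now an alkene carbon, and the configuration of its double bond is defined in the drawing. By reaction energy is meant the difference between the minima at the two ends of the path; the geometries come from B3LYP-D3(BJ)/def2-SVP and stay the same at both levels; electronic energies in the gas phase are used throughout. This step's reaction energy reads -6.4 kcal/mol at M06-2X/def2-TZVP and -3.8 kcal/mol at ωB97M-V/def2-TZVP: the reaction energy shifts by +2.6 kcal/mol. For this class (127 counted steps), the shift has its median at +2.6 kcal/mol; +2.1 kcal/mol to +3.4 kcal/mol holds eight of ten; among those counted, this step lies inside that span. For a further step of this class, the class's rule gives that step's reaction energy at ωB97M-V/def2-TZVP as the one at M06-2X/def2-TZVP plus 2.6 kcal/mol, with a margin of 0.8 kcal/mol, as far as that span reaches from the median; what the margin covers is the shift's spread among the counted steps, not the error of either level. On this step -6.4 kcal/mol plus 2.6 kcal/mol gives -3.8 kcal/mol, which is the value computed at ωB97M-V/def2-TZVP to the tenth.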